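What happens to the bonds in this step, and how far is its barrier corrected?

Begin with the groups in the drawing, `C[C:6](N[C@H:8](O)[CH:1]=O)=[O:7]>>C[C@:6]1([O:7][CH:1]=O)N[C@@H:8]1O`: C8 carries a hydroxyl group, one hydrogen and the amide nitrogen, and bonded to it stands C1, the carbon of an aldehyde group, with its hydrogen and its doubly bonded oxygen. Sorted by what happens to the bonds, this step stands with steps that start from one molecule, from two public data sets, recomputed at one level, in which likewise a carbon-carbon bond forms, a carbon-oxygen bond forms, a carbon-carbon bond breaks and a carbon-oxygen double bond becomes a single bond. In the steps of one class the same bonds change and the same ones share an atom; the members have at most 10 non-hydrogen atoms.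

The reactant is a single open-chain molecule, an acetamide whose nitrogen bears C8. C6 is the amide carbonyl carbon, with a methyl group, the nitrogen and O7 as its doubly bonded oxygen. C6 and C8 are both bonded to that nitrogen, and the stretch from O7 through C6, the nitrogen and C8 ends at C1. In the step, C8-C1 breaks and C1-O7 forms. C8-C6 forms and C6-O7 drops to a single bond. At the saddle point the reacting atoms C1, O7, C6 and C8 form a ring of four atoms. The product holds a new three-membered ring of C6, C8 and the nitrogen, an aziridine, and a new formate ester, in which O7 links C6 to C1. C6 now bears the methyl group and O7 on that ring, and C8 bears the hydroxyl group and its hydrogen.

The two barriers told here count from the minimum at the reactant end of the path; in this class one molecule passes through the saddle point; all at B3LYP-D3(BJ)/def2-SVP in the gas phase, the geometries and harmonic frequencies too. No vibration is ever at rest; what all of them keep at absolute zero is the zero-point energy, and its change enters the barrier. In electronic energy the barrier is 87.4 kcal/mol, with zero-point energy 85.3 kcal/mol: this step's correction comes to -2.1 kcal/mol. In the 118 steps counted for this class the median correction is -2.3 kcal/mol, four in five from -3.8 kcal/mol to -1.5 kcal/mol; this step's correction lies inside that range. A margin of 1.5 kcal/mol around the electronic barrier less 2.3 kcal/mol took in at least four in five of these steps: keep it for a further step. What the median correction gives here, 85.1 kcal/mol, misses the computed 85.3 kcal/mol by 0.2 kcal/mol: inside the margin.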